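`C[CH:2](N)[C:9](OO)=[CH2:3]`

Two bonds have to be made and one has to be given up. C9-H2 forms and C2-C3 forms, while C2-H2 breaks; C9-C3, drawn double in the starting material, drops to a single bond. The whole change reads `C[CH:2](N)[C:9](OO)=[CH2:3]>>C[C@:2]1(N)[CH2:3][C@H:9]1OO`.

In the reactant `C[CH:2](N)[C:9](OO)=[CH2:3]`, C2 carries a methyl group, an amino group, the hydrogen H2 and the vinylic carbon C9. C9 bears the hydroperoxy group and is doubly bonded to the terminal methylene C3. In the product `C[C@:2]1(N)[CH2:3][C@H:9]1OO`, the former H2 stands on C9, and C2 is joined to C3, so C2, C3 and C9 make up a three-membered carbocycle. The methyl, amino and hydroperoxy groups keep their places on C2 and C9 throughout. H2 moves between two neighbouring carbons, and the carbon it leaves takes up the methylene end of the former double bond. At the saddle point the reacting atoms H2, C2, C3 and C9 form a ring of four atoms.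

The saddle point and the minima on either side of it were located at B3LYP-D3(BJ)/def2-SVP in the gas phase; every other level treated below is a single point on those structures. Two questions are open. How high does the saddle point stand above the reactant minimum? And by how much does that figure depend on the level chosen?

On conventions, what follows is electronic energy at B3LYP-D3(BJ)/def2-SVP in the gas phase wherever nothing else is named, with each barrier counted from the minimum at the reactant end of the path. For the climb, the geometry's own level yields a barrier in electronic energy above the minimum at the reactant end of the path at B3LYP-D3(BJ)/def2-SVP in the gas phase that comes to 55.5 kcal/mol. The cyclopropane end of the path is described by an 8.9 kcal/mol reaction energy in electronic energy between the minima at the two ends of the path at B3LYP-D3(BJ)/def2-SVP in the gas phase.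

The nearest relative by name is the same level with its dispersion correction removed, which returns a barrier in electronic energy above the minimum at the reactant end of the path at B3LYP/def2-SVP//B3LYP-D3(BJ)/def2-SVP in the gas phase that comes to 55.6 kcal/mol. For this pair, at B3LYP-D3(BJ)/def2-SVP, in electronic energy, the D3(BJ) dispersion term moves the barrier, counted from the minimum at the reactant end of the path, by 0.2 kcal/mol, which counts as about the same. The matching value for the overall change is an 8.7 kcal/mol reaction energy in electronic energy between the minima at the two ends of the path at B3LYP/def2-SVP//B3LYP-D3(BJ)/def2-SVP in the gas phase.

Next comes a level that differs in both its parts, and it delivers a barrier in electronic energy above the minimum at the reactant end of the path at M06-2X/def2-TZVP//B3LYP-D3(BJ)/def2-SVP in the gas phase that comes to 59.1 kcal/mol. Set against the starting point, in electronic energy in the gas phase, the change from B3LYP-D3(BJ)/def2-SVP to M06-2X/def2-TZVP//B3LYP-D3(BJ)/def2-SVP raises the barrier, counted from the minimum at the reactant end of the path, by 3.7 kcal/mol. Between the two minima this calculation finds a 7.2 kcal/mol reaction energy in electronic energy between the minima at the two ends of the path at M06-2X/def2-TZVP//B3LYP-D3(BJ)/def2-SVP in the gas phase.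

The remaining single point supplies a barrier in electronic energy above the minimum at the reactant end of the path at ωB97M-V/def2-TZVP//B3LYP-D3(BJ)/def2-SVP in the gas phase that comes to 58.9 kcal/mol. Its value for the two ends of the path is an 8.6 kcal/mol reaction energy in electronic energy between the minima at the two ends of the path at ωB97M-V/def2-TZVP//B3LYP-D3(BJ)/def2-SVP in the gas phase. As for the barrier, in electronic energy in the gas phase, the change from B3LYP-D3(BJ)/def2-SVP to ωB97M-V/def2-TZVP//B3LYP-D3(BJ)/def2-SVP raises the barrier, counted from the minimum at the reactant end of the path, by 3.4 kcal/mol.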